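Question: what happens, bond by bond and in energy, in the step `[cH:9]1[cH:4][n:6][n:8][cH:1][n:2]1.O=C[CH:3]=[CH2:11]>>O=C[C@H:3]1[C@@H:1]2[N:8]=[N:6][C@@H:4]([CH:9]=[N:2]2)[CH2:11]1`?

Answer: start with what the drawing shows. In the ring, C1 stands between N2 and N8, and C4 is bonded to N6 and C9. In the alkene, C3 carries the aldehyde group, and C11 is the methylene end. The ring has six atoms. As drawn, C4-C11 and C1-C3 form, C11-C3 drops to a single bond, N6-N8 rises to a double bond and C9-N2 rises to a double bond. In the adduct, C1 and C4 are linked through N8 and N6, through N2 and C9, and through C3 and C11.

The step drawn here, read from left to right, is a Diels-Alder reaction of an azine with an alkene.

From these structures the forecaster reasoned that both partners were electron-poor. The forecaster judged the pairing of C3 with C1 and of C11 with C4 to be the less favourable way round. The forecaster concluded that this poor match would raise the barrier. The forecaster mistook C11 for the more nucleophilic alkene terminus, though as the β carbon of an enal it is the electrophilic one, and reasoned that the carbonyl deactivated C3, so on that view C4-C11 should change before C1-C3. The forecaster assumed a moderately exothermic addition, so the transition state should sit near the middle of the path. A single saddle point should connect to the bicyclic adduct with no intervening plateau, so the path would run in one stage.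

Now the path itself. What follows is electronic energy at B3LYP-D3(BJ)/def2-SVP in the gas phase wherever nothing else is named, with each barrier counted from the complex of the two partners. The bond orders are of Wiberg's kind, in the IAO basis.

For the pairs C4 with C11 and C1 with C3, at 27% of the stretch of the path in which the bonds change the electronic energy at B3LYP-D3(BJ)/def2-SVP in the gas phase is 14.5 kcal/mol above the complex of the two partners, with C4-C11 at 2.33 Å (bond order 0.17), C1-C3 at 2.47 Å (0.12).

Where does the transition state lie? The transition state lies at 52% of the stretch of the path in which the bonds change. As to its position in terms of bond change, the blind forecast that the transition state would be central holds: the two forming bonds have made 42% of their change in bond order at the transition state, on average: by that measure (under 40% early, over 60% late) it is central; where it lies on the way, in per cent of the stretch, is another measure. At the transition state the carbonyl group on C3 is s-cis, its oxygen on the same side of its bond to C3 as the double bond C11-C3.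

How high does the saddle point stand? In the calculation it carries a barrier of 22.0 kcal/mol in electronic energy above the complex of the two partners at ωB97M-V/def2-TZVP//B3LYP-D3(BJ)/def2-SVP in the gas phase and a barrier of 19.9 kcal/mol in electronic energy above the complex of the two partners at B3LYP-D3(BJ)/def2-SVP in the gas phase. The blind forecast of 27.0 kcal/mol for the barrier in electronic energy above the complex of the two partners at B3LYP-D3(BJ)/def2-SVP in the gas phase was 7.1 kcal/mol too high.

Do C4-C11 and C1-C3 change together or one after the other? The blind forecast that C4-C11 would change before C1-C3 along the path has the numbers leaning in its favour: they put C4-C11 ahead, though not by enough on every measure for a firm call.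

For the profile as a whole, the forecast that the path would run in one stage holds: the path has a single stage.

Then, for C4 with C11 and C1 with C3, at 99% of the stretch of the path in which the bonds change the electronic energy at B3LYP-D3(BJ)/def2-SVP in the gas phase is 4.4 kcal/mol below the complex of the two partners, with C4-C11 at 1.59 Å (bond order 0.92), C1-C3 at 1.72 Å (0.84).

At 99% of that stretch the path is not yet at its end: the energy there lies 4.6 kcal/mol above the minimum at the product end of the path. The calculation gives a reaction energy of -9.0 kcal/mol in electronic energy between the minima at the two ends of the path at B3LYP-D3(BJ)/def2-SVP in the gas phase. For steps of this kind the more reliable ωB97M-V/def2-TZVP puts the reaction energy about 6 kcal/mol lower than B3LYP-D3(BJ)/def2-SVP does, which would make it about -15 kcal/mol for this step.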